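`C[CH2:8][OH:5].C/[N:7]=[CH:1]/c1cccnc1>>C[CH:8]=[O:5].C[NH:7][CH2:1]c1cccnc1`

`C[CH2:8][OH:5].C/[N:7]=[CH:1]/c1ccncc1>>C[CH:8]=[O:5].C[NH:7][CH2:1]c1ccncc1`

Taken from left to right as drawn, the one reaction is an uncatalysed transfer of two hydrogens from an alcohol to an imine and so is the other.

Ethanol, with H8 on C8 and H5 on O5, stands on the left-hand side of both the 3-pyridyl member and the 4-pyridyl member, and acetaldehyde stands on the right-hand side of both. Its partner on the left-hand side is in each case an imine, with a methyl group on N7 and a pyridyl ring on C1. The right-hand side holds in its place a secondary amine, in which N7 bears the former H5 and C1 bears the former H8. Two bonds are new on the right-hand side, H8-C1 and H5-N7, and two are gone, H8-C8 and O5-H5. Between the two sides, C8-O5 rises to a double bond and C1-N7 drops to a single bond. The one group that is changed is the pyridyl ring. On each side it is attached directly to C1, an atom whose bonds change. The ring nitrogen stands three bonds from C1 in the 3-pyridyl member and four bonds from C1 in the 4-pyridyl member, on the left-hand side and on the right-hand side alike.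

Structures are not part of the comparison: reactants and products are those of B3LYP-D3(BJ)/def2-SVP, and so are the harmonic frequencies; which member has the lower, that is the more negative, reaction energy is said only for differences above 1.0 kcal/mol; for both members the reaction energy is taken between the separate, relaxed molecules of the two sides, right-hand side less left-hand side; only the kind of energy changes; level and medium stay B3LYP-D3(BJ)/def2-SVP and the gas phase; zero-point correction means adding, for each molecule, the energy that its harmonic vibrations keep at absolute zero.

Taken in electronic energy, the reaction energy is -2.7 kcal/mol in the 3-pyridyl member's case and -3.8 kcal/mol in the 4-pyridyl member's: a difference of 1.1 kcal/mol, and the 4-pyridyl member lies lower.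

The 3-pyridyl member has a reaction energy of -3.0 kcal/mol in the zero-point-corrected energy, the 4-pyridyl member one of -4.0 kcal/mol; the two differ by 1.0 kcal/mol: too close to call.

The 4-pyridyl member's reaction energy less the 3-pyridyl member's equals the energy of an exchange on paper, in which the 4-pyridyl member's reaction runs forwards and the 3-pyridyl member's backwards.

From electronic energy to the zero-point-corrected energy, -0.3 kcal/mol is the shift of the 3-pyridyl member's reaction energy and -0.2 kcal/mol that of the 4-pyridyl member's; with its sign, the difference is -1.1 kcal/mol before and -1.0 kcal/mol after the change, 0.1 kcal/mol apart.

Within the class (133 counted pairs from 123 reactions), by size, reaction energies shift by 0.3 kcal/mol in the median and differences change by 0.2 kcal/mol; eight in ten differences change by no more than 0.3 kcal/mol; for the 91 pairs that can be ranked in electronic energy, the ranking in the zero-point-corrected energy is the same in 90, reversed in none and too close to call in 1; that count includes this pair.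

For a pair of the class that was not counted, take the difference in the zero-point-corrected energy to be its value in electronic energy: within 0.3 kcal/mol of that value eight times out of ten; of the 91 ranked pairs the ranking survives in 90; single reaction energies are shifted more, but less than twice as much: 0.3 kcal/mol against 0.2 kcal/mol in the median; agreement between the two settings is counted; the accuracy of the harmonic treatment is a separate matter.

For this pair the rule is off by 0.1 kcal/mol, a miss within the 0.3 kcal/mol that covers eight pairs in ten; the 4-pyridyl member lies lower in electronic energy, while in the zero-point-corrected energy no lower member can be named.

How often such an estimate holds was counted on some computed cases of the class; for further cases it may hold less often.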